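`CCOC(=O)[C@H:4]1[CH:8]=[N:5][CH2:9]1>>CCOC(=O)/[CH:4]=[CH:8]\[N:5]=[CH2:9]`

`C1CC([C@H:4]2[CH:8]=[N:5][CH2:9]2)C1>>C1CC(/[CH:4]=[CH:8]\[N:5]=[CH2:9])C1`

Read from left to right, both reactions drawn here are of one class: each is a four-electron ring opening of a 1-azetine.

What stays the same in the ethoxycarbonyl member and the cyclobutyl member is the four-membered ring of three carbons and one nitrogen. Going round it, C4 is bonded to C8, C8 carries a double bond to N5, N5 is bonded to C9, and C9 closes back to C4. The bond changes are also the same in both. C4-C9 breaks and the ring opens, with no new connection between atoms that were apart. C4-C8 rises to a double bond, N5-C9 rises to a double bond, and C8-N5 drops to a single bond. The one group that changes sits on C4, an atom of the breaking bond: an ethoxycarbonyl group in the ethoxycarbonyl member, a cyclobutyl group in the cyclobutyl member. C8 and C9 carry only hydrogen. Each product is an open chain of those four atoms, with C9 as a methylene end and the changed group still on C4.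

Both members' barriers are counted from the reactant at its lowest located minimum; gaps of 1.0 kcal/mol or less are left uncalled; the kind of energy and the medium stay the same throughout: electronic energy, in the gas phase; the geometries come from B3LYP-D3(BJ)/def2-SVP for both levels.

The ethoxycarbonyl member's barrier stands at 31.6 kcal/mol and the cyclobutyl member's at 36.5 kcal/mol at B3LYP-D3(BJ)/def2-SVP; between the two lies a gap of 4.9 kcal/mol, the ethoxycarbonyl member being the lower.

The barriers at B3LYP-D3(BJ)/def2-TZVP are 30.8 kcal/mol for the ethoxycarbonyl member and 35.0 kcal/mol for the cyclobutyl member: the two lie 4.2 kcal/mol apart, and the ethoxycarbonyl member has the lower barrier.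

From B3LYP-D3(BJ)/def2-SVP to B3LYP-D3(BJ)/def2-TZVP the ethoxycarbonyl member's barrier moves by -0.8 kcal/mol and the cyclobutyl member's by -1.5 kcal/mol; taken as the cyclobutyl member's barrier less the ethoxycarbonyl member's, the gap is +4.9 kcal/mol at B3LYP-D3(BJ)/def2-SVP and +4.2 kcal/mol at B3LYP-D3(BJ)/def2-TZVP, a move of 0.7 kcal/mol.

Taking the counted pairs of the class together, 399 pairs of 336 reactions, the sizes of the moves have these medians: 1.3 kcal/mol for a barrier, 0.3 kcal/mol for a gap; for eight of ten gaps the move is 1.0 kcal/mol or less; of the 266 pairs whose gap is called at B3LYP-D3(BJ)/def2-SVP, the order is kept at B3LYP-D3(BJ)/def2-TZVP by 243, turned round by none and too close to call for 23; the count holds this pair too.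

With a further pair of the class in view, the gap at B3LYP-D3(BJ)/def2-SVP stands for the gap at B3LYP-D3(BJ)/def2-TZVP, give or take 1.0 kcal/mol in eight cases of ten; a single barrier is another matter: its median move, 1.3 kcal/mol, is at least twice the gap's, 0.3 kcal/mol; the 1.0 kcal/mol comes from the spread of the gaps' moves and holds nothing of the error of either level.

For this pair the gap's move is 0.7 kcal/mol: within the 1.0 kcal/mol of eight in ten; the ethoxycarbonyl member has the lower barrier at B3LYP-D3(BJ)/def2-SVP and at B3LYP-D3(BJ)/def2-TZVP alike: the order holds.

How often such an estimate holds was counted on some computed cases of the class; for further cases it may hold less often.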